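`CCC(=O)C(C)(C)[c:7]1[n:2][s:9][c:4](=O)[o:5]1>>CCC(=O)C(C)(C)[C:7]#[N+:2][S-:9].O=[C:4]=[O:5]`

`CC(C)(C(F)F)[c:7]1[n:2][s:9][c:4](=O)[o:5]1>>CC(C)(C(F)F)[C:7]#[N+:2][S-:9].O=[C:4]=[O:5]`

The two reactions shown share their class: either one, taken from left to right as drawn, is a loss of carbon dioxide from a 1,3,4-oxathiazol-2-one to a nitrile sulfide.

The propanoyl member carries a propanoyl group where the difluoromethyl member carries a difluoromethyl group, and this is the single change between the two structures. The propanoyl group is attached through its carbonyl carbon, the difluoromethyl group through the carbon that bears both fluorines. On the left-hand side of each reaction stands one molecule with a five-membered ring of two carbons, one nitrogen, one sulfur and one oxygen, and with a carbonyl oxygen outside the ring. On the right-hand side stand two molecules: carbon dioxide and a nitrile sulfide, drawn with a positive charge on nitrogen and a negative charge on sulfur. C7, N2 and S9 make up the nitrile sulfide end, and C4 and O5 belong to carbon dioxide. In both reactions two ring bonds are gone on the right-hand side: C7-O5 breaks and S9-C4 breaks. C7-N2 is drawn as a triple bond on the right-hand side, and C4-O5 rises to a double bond. On each side the changed group is bonded to a saturated carbon bearing two methyl groups, and that carbon is bonded to C7, so one atom separates the group from the atoms whose bonds change.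

A difference of 1.0 kcal/mol or less is too close to call; above that, the lower reaction energy is the more negative or less positive one; only the level changes; the reaction energies stay electronic and in the gas phase; at neither level is a structure relaxed again: reactants and products stand as optimised at B3LYP-D3(BJ)/def2-SVP; a reaction energy is, for both members, the difference between the separate, relaxed molecules of the two sides, left-hand side subtracted from right-hand side.

Taken at B3LYP-D3(BJ)/def2-SVP, the reaction energy is 16.4 kcal/mol in the propanoyl member's case and 17.1 kcal/mol in the difluoromethyl member's, 0.7 kcal/mol from each other: no lower member is named.

For the reaction energy at ωB97M-V/def2-TZVP the calculation returns 22.1 kcal/mol for the propanoyl member and 23.3 kcal/mol for the difluoromethyl member: the propanoyl member is lower in reaction energy by 1.2 kcal/mol.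

The difference, the difluoromethyl member's reaction energy less the propanoyl member's, is what a formal exchange would cost or give: the difluoromethyl member's reaction forwards together with the propanoyl member's backwards.

From B3LYP-D3(BJ)/def2-SVP to ωB97M-V/def2-TZVP, +5.7 kcal/mol is the shift of the propanoyl member's reaction energy and +6.2 kcal/mol that of the difluoromethyl member's; the difference was +0.7 kcal/mol and becomes +1.2 kcal/mol: a change of 0.5 kcal/mol.

In this class, where 189 pairs of 157 reactions are counted, this change of level shifts a reaction energy by 7.4 kcal/mol and the difference within a pair by 0.3 kcal/mol, median sizes; in eight pairs out of ten the difference changes by at most 0.7 kcal/mol; of 50 pairs with a lower member at B3LYP-D3(BJ)/def2-SVP, that member is still the lower at ωB97M-V/def2-TZVP in 40, the other one in none, and the call is too close in 10; this pair is one of the pairs counted for the class.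

If a further pair from the class is to be judged, carry the difference at B3LYP-D3(BJ)/def2-SVP over unchanged; eight times out of ten the difference at ωB97M-V/def2-TZVP lies within 0.7 kcal/mol of that; of the 50 ranked pairs the ranking survives in 40; for a single reaction energy the median shift is 7.4 kcal/mol: at least twice a difference's 0.3 kcal/mol; what is measured is the change of level, not the error of either level.

This pair's own difference changes by 0.5 kcal/mol between the two settings, within the rule's 0.7 kcal/mol; at B3LYP-D3(BJ)/def2-SVP no lower member can be named, while at ωB97M-V/def2-TZVP the propanoyl member lies lower.

How often such an estimate holds was counted on some computed cases of the class; for further cases it may hold less often.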